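Begin with the drawing, `COC(=O)[N-:6][N+:2](C)=[CH2:5].CC(=O)N[CH:1]=[CH2:7]>>COC(=O)[N:6]1[N:2](C)[CH2:5][CH2:7][C@@H:1]1NC(C)=O`. What sits on the reacting atoms? C5 is a methylene carbon, double-bonded to N2. N2 carries a methyl group and a positive charge. Next to it stands N6, with a negative charge and a methoxycarbonyl group. On the other molecule, C1 carries the acetamido group and is double-bonded to C7, a bare methylene end.

As drawn, from left to right, this step is a 1,3-dipolar cycloaddition of an azomethine imine to an alkene. Partner A is `[CH2:5]=[N+:2](C)[N-:6]C(=O)OC`, which bears N2, C5 and N6, and partner B is `[CH2:7]=[CH:1]NC(C)=O`, which bears C1 and C7.

Which bonds have to change? C5-C7 forms and N6-C1 forms, so two new bonds tie the molecules into a ring. C5-N2 drops to a single bond, and C7-C1 drops to a single bond.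

What would you expect from these structures alone? The forecaster reasoned that the acetamido nitrogen would polarize the alkene, which would leave C7 electron-rich. It reasoned that C7 would reach for the electrophilic carbon C5 and that N6 would close onto C1. The forecaster thought that the ester would spread out the negative charge on N6 and hold that end back. It concluded that C5-C7 would be ahead of N6-C1 at the transition state. The forecaster judged both partners to be fairly reactive, and it expected the joining of two molecules to add an entropic cost to the free energy. The forecaster guessed one length for each forming bond and one value for the barrier.

Now go to the saddle point, which has the exo shape. How long are the forming bonds there? The optimised structure has lengths of 2.29 Å for C5-C7 and 2.33 Å for N6-C1 at the transition state. The forecast of 2.15 Å for C5-C7 turned out 0.14 Å too short, which counts as a hit. On N6-C1, the forecast of 2.45 Å for N6-C1 turned out 0.12 Å too long, which counts as a hit. The path then brings you to C5-C7 measuring 1.54 Å at the product end of the path and N6-C1 measuring 1.48 Å.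

How far has each bond come at the saddle point? By bond order is meant the Wiberg bond order in the IAO basis, by charge the IAO charge, at B3LYP-D3(BJ)/def2-SVP. The calculation finds a C5-C7 bond order of 0.33 at the transition state and an N6-C1 bond order of 0.20. C5-C7 has covered 33% of the way to its product bond order, and N6-C1 has covered 21% of the way to its product bond order. The two forming bonds have made 27% of their change in bond order on average, and this is an early transition state. On the relative progress of the pair, the blind forecast that C5-C7 would be further along than N6-C1 at the transition state has the numbers leaning in its favour: they put C5-C7 ahead, though not by enough on every measure for a firm call. The saddle point has a single imaginary frequency of 316i cm-1, and the path runs in one stage.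

Which partner gives electrons? Partner B has given up 0.07 e of charge at the transition state, and partner A has taken up 0.07 e of charge at the transition state. The orbitals come next: the gap from the HOMO of partner A to the LUMO of partner B at B3LYP-D3(BJ)/def2-SVP, 5.8 eV, is larger than the gap from the HOMO of partner B to the LUMO of partner A at B3LYP-D3(BJ)/def2-SVP, 4.6 eV.

So how high is the climb? Unless something else is named, barriers are counted from the separated molecules and given in free energy (harmonic, 1 atm), in the gas phase, at ωB97M-V/def2-TZVP//B3LYP-D3(BJ)/def2-SVP. The calculation gives a barrier of 20.3 kcal/mol at ωB97M-V/def2-TZVP//B3LYP-D3(BJ)/def2-SVP in the gas phase, in free energy (harmonic, 1 atm), above the separated molecules. The blind forecast of 21.0 kcal/mol for the barrier in free energy (harmonic, 1 atm) above the separated molecules at ωB97M-V/def2-TZVP//B3LYP-D3(BJ)/def2-SVP in the gas phase turned out 0.7 kcal/mol too high, which counts as a hit.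

And where does the step end? You arrive at a reaction energy of -33.0 kcal/mol at ωB97M-V/def2-TZVP//B3LYP-D3(BJ)/def2-SVP in the gas phase, in free energy (harmonic, 1 atm), between the separate, relaxed molecules of the two sides.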